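`[CH2:2]=[N+:6]=[N-:3].C[C:9]([N+](=O)[O-])=[CH2:5]`

The forecaster reasoned, on seeing the two structures, that the terminal carbon C2 of the diazo compound would be the nucleophilic end of a dipole. It reasoned that the nitro group would leave the alkene short of electrons, with the empty orbital weighted toward the unsubstituted terminus C5. The contact of C2 with C5 was therefore expected to run in front of the other one. The forecaster argued that C9 would be the more reluctant site, since it carries both the methyl and the nitro group. So the distance from N3 to C9 was expected to stay clearly the longer of the two at the saddle point.

On the energy side, the forecaster thought that the frontier orbital gap between these two molecules should be small, so that the barrier should come out low for a cycloaddition. It reasoned that trading two pi bonds for two sigma bonds should release a good deal of energy. From a low barrier on such a step the forecaster inferred that the transition state should be early, with long forming bonds.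

Now let us go to the whiteboard and draw what we actually have. To fix the names, partner A is `[CH2:2]=[N+:6]=[N-:3]`, which bears C2, N3 and N6, and partner B is `[CH2:5]=[C:9](C)[N+](=O)[O-]`, which bears C5 and C9. Written out with labels, the step is `[CH2:2]=[N+:6]=[N-:3].C[C:9]([N+](=O)[O-])=[CH2:5]>>C[C@@:9]1([N+](=O)[O-])[N:3]=[N:6][CH2:2][CH2:5]1`. In the drawing, C2-C5 forms and N3-C9 forms, and these close a five-membered ring that holds the two nitrogen atoms next to each other. C5-C9 drops to a single bond, and so does C2-N6.

We start with geometry, and we take the carbon-carbon contact to begin with. The optimised saddle point has a C2-C5 distance of 2.15 Å at the transition state, against a C2-C5 distance of 1.53 Å at the product end of the path. On that length, the blind forecast of 2.20 Å for C2-C5 at the transition state came out 0.05 Å too long, which counts as a hit. Then we move to the nitrogen end of the dipole. Here the same structure shows an N3-C9 distance of 2.48 Å, and the ring ends up with an N3-C9 distance of 1.51 Å at the product end of the path. The blind forecast of 2.70 Å for N3-C9 at the transition state came out 0.22 Å too long.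

Lengths are one way to look at the saddle point; the electron count in each bond is another. A word on definitions before we use them: by bond order is meant the Wiberg bond order in the IAO basis, by charge the IAO charge, at B3LYP-D3(BJ)/def2-SVP. With that settled, the bond order of C2-C5 at the transition state, 0.40, is larger than that of N3-C9, 0.19. As for the motion across the top, we find a single imaginary frequency of 426i cm-1, and C2-C5 makes up 75% of the stretching of the two forming bonds in the imaginary mode. We also ask how much charge has moved between the two molecules: partner A has given up 0.20 e of charge at the transition state.

How high is the climb? For the convention we write in the corner of the board that the level is ωB97M-V/def2-TZVP//B3LYP-D3(BJ)/def2-SVP in the gas phase and the energies are given in electronic energy, unless something else is named; a barrier is counted from the separated molecules. We can split the climb into its parts: the 13.9 kcal/mol of electronic energy to distort partner A, the 7.7 kcal/mol of electronic energy to distort partner B and the electronic interaction energy of -16.0 kcal/mol between them add up to the barrier of 5.6 kcal/mol in electronic energy above the separated molecules at B3LYP-D3(BJ)/def2-SVP in the gas phase. Next to it on the board we write a barrier of 9.4 kcal/mol in electronic energy above the separated molecules at ωB97M-V/def2-TZVP//B3LYP-D3(BJ)/def2-SVP in the gas phase. Regarding this height, the blind forecast of 10.0 kcal/mol for the barrier in electronic energy above the separated molecules at ωB97M-V/def2-TZVP//B3LYP-D3(BJ)/def2-SVP in the gas phase came out 0.6 kcal/mol too high, which counts as a hit. For the far side of the path, the calculation gives a reaction energy in electronic energy between the separate, relaxed molecules of the two sides at ωB97M-V/def2-TZVP//B3LYP-D3(BJ)/def2-SVP in the gas phase that comes to -39.2 kcal/mol.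

What remains is where along the path the saddle point lies. In terms of progress, C2-C5 has made 39% of its change in bond order at the transition state, and N3-C9 has made 20% of its change in bond order. Pooling both bonds, the two forming bonds have made 29% of their change in bond order on average. As to the position, the blind forecast that the transition state would be early holds: the transition state is early.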